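Which groups sit on or next to the reacting atoms? The labelled structures of the step give the answer: `[BH3-:7][NH3+:4].C[C:3](C(F)(F)F)=[O:6]>>[BH2:7][NH2:4].C[C@@H:3](C(F)(F)F)[OH:6]`. As drawn, from left to right, this step is a transfer of two hydrogens from an amine borane to a carbonyl group.

What does the amine borane bring? In `[BH3-:7][NH3+:4]`, boron B7 carries three hydrogens, H7 among them, and a formal negative charge. Nitrogen N4 also carries three hydrogens, H4 among them, and a formal positive charge. A single bond joins B7 to N4 as drawn, and nothing besides hydrogen sits on either atom.

What does the carbonyl compound bring? In `C[C:3](=[O:6])C(F)(F)F`, carbon C3 is joined by a double bond to O6 and carries two groups, a methyl group and a trifluoromethyl group. All three fluorines sit on the carbon of that second group. Neither C3 nor O6 carries a hydrogen, and the molecule has no formal charge.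

Which bonds change? One hydrogen leaves each heavy atom of the amine borane. H4 goes from nitrogen to oxygen: H4-N4 breaks and H4-O6 forms. H7 goes from boron to carbon: B7-H7 breaks and H7-C3 forms. C3-O6 drops to a single bond.

What is new in the products? In the alcohol `C[C@H:3]([OH:6])C(F)(F)F`, C3 now bears four different groups: methyl, trifluoromethyl, the former H7 and the hydroxyl group, whose hydrogen is H4. The structure is drawn as one enantiomer. In `[BH2:7][NH2:4]`, B7 and N4 each bear two hydrogens, and neither atom has a formal charge.

Counted from the complex of the two partners: electronic energies, gas phase, geometries from B3LYP-D3(BJ)/def2-SVP throughout. Counted from the separated molecules this step's barrier at B3LYP-D3(BJ)/def2-SVP is negative, -5.6 kcal/mol: the two first bind to a complex 12.1 kcal/mol below them, and the saddle point still lies below where they started; so the barriers here count from that complex. Keep basis-set superposition in mind: with a double-zeta basis, partners that sit close use each other's basis functions, so the complex and the saddle point both come out a few kcal/mol too low relative to the separated molecules.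

6.5 kcal/mol at B3LYP-D3(BJ)/def2-SVP, 10.1 kcal/mol at ωB97M-V/def2-TZVP: this step's barrier moves by +3.6 kcal/mol between the two. The 155 steps of its class computed alike show +3.4 kcal/mol in the median for that change, eight of ten between +2.4 kcal/mol and +4.3 kcal/mol: this step lies inside that span. Add the class's median to a barrier at B3LYP-D3(BJ)/def2-SVP: in eight of ten or more of these steps the sum lay within 1.0 kcal/mol of the barrier at ωB97M-V/def2-TZVP; on a next step of the class allow for as much. This step's own sum, 9.9 kcal/mol, misses its barrier at ωB97M-V/def2-TZVP by 0.2 kcal/mol: within the allowance; without the median added the miss is 3.6 kcal/mol; this step is itself among the 155 steps counted.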